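The bonds to be made in `C/[N+:7]([CH2-:8])=[CH:5]/C#N.C/[CH:2]=[CH:3]/[N+](=O)[O-]>>C[N:7]1[CH2:8][C@H:3]([N+](=O)[O-])[C@@H:2](C)[C@H:5]1C#N` are C5-C2 and C8-C3, and none is broken outright. C2-C3 and C5-N7 each drop to a single bond. The step drawn here, read from left to right, is a 1,3-dipolar cycloaddition of an azomethine ylide to an alkene. The ylide is `C/[N+:7]([CH2-:8])=[CH:5]/C#N` and the alkene is `C/[CH:2]=[CH:3]/[N+](=O)[O-]`. In the ylide, N7 carries the formal positive charge and C8 the formal negative charge. N7 bears a methyl group and is bonded to two further carbons, C8 and C5. C8 is a methylene end with two hydrogens and no other substituent. C5 is a methine carbon with one hydrogen and the cyano group, whose carbon is attached directly to C5. In the alkene, C2 bears a methyl group and one hydrogen, C3 bears a nitro group and one hydrogen, and the methyl and nitro groups are drawn trans across the double bond. The labels fix the pairing of the ends. C5, the cyano-bearing end of the ylide, bonds to C2, the methyl-bearing carbon of the alkene, while C8, the methylene end, bonds to C3, the nitro-bearing carbon. The product `C[N:7]1[CH2:8][C@H:3]([N+](=O)[O-])[C@@H:2](C)[C@H:5]1C#N` contains a five-membered ring of one nitrogen and four carbons, running N7, C8, C3, C2, C5 and back to N7. Of these ring atoms, three come from the ylide, namely C8, N7 and C5, and two come from the alkene, namely C2 and C3. N7 keeps its methyl group and is a neutral amine nitrogen in the product, and the formal charges of the ylide are gone, while those inside the nitro group stay as drawn. Around the ring the substituents stand in sequence: the cyano group on C5, beside it the methyl group on C2, beside that the nitro group on C3, and C8 remains a methylene between C3 and N7. The cyano and nitro groups take no part in the bonds that change, and both stand intact in the product. C2, C3 and C5 are drawn as stereocentres, each with one hydrogen. The transition state linking the two sides has endo shape.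

Counted from the complex of the two partners, the energies are electronic, at B3LYP-D3(BJ)/def2-SVP in the gas phase; how far a bond has come is measured by the share made of its change in Wiberg bond order from end to end of the path. 5.9 kcal/mol is the barrier, -39.8 kcal/mol the reaction energy. At the saddle point C5-C2 measures 2.33 Å (bond order 0.32) and C8-C3 measures 2.43 Å (bond order 0.23). On the mean the two forming bonds have come 27% of their way at the saddle point; the 258 steps of its class computed alike show a median of 27%, eight of ten between 20% and 30%: this step lies inside that span. Halved at the median of their reaction energies, -43.0 kcal/mol, these steps show a median of 26% at the saddle points of the more downhill half and of 27% in the other half: within a point of each other: in this class the two halves do not part; this step is of the less downhill half. Three classes computed alike, in the order of their median reaction energies, each with that median and with the median of how far the bonds have come at its saddle points: this step's class, 258 steps: -43.0 kcal/mol, 27%; a [2+2] cycloaddition of a ketene with a carbonyl compound to a beta-lactone, 342 steps: -30.7 kcal/mol, 34%; a [1,7]-sigmatropic hydrogen shift, 67 steps: -3.7 kcal/mol, 49%. Eight of ten or more of the steps of this step's class keep within 7 points of its median; allow for as much on a next step of the class. For steps of this kind the more reliable ωB97M-V/def2-TZVP puts the reaction energy about 9 kcal/mol lower than B3LYP-D3(BJ)/def2-SVP does, which would make it about -49 kcal/mol for this step. At ωB97M-V/def2-TZVP the median reaction energy for this step's class would be about -52 kcal/mol in place of -43.0 kcal/mol.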